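`O=[C:8]=[C:7](F)F.CC[C:5]#[C:1]C(=O)C(F)(F)F`

Two fluorine atoms sit on C7 of `O=[C:8]=[C:7](F)F`, and C8, next to it, carries the oxygen. In `CC[C:5]#[C:1]C(=O)C(F)(F)F` the triple bond C1-C5 has an ethyl group on C5 and, on C1, a carbonyl group that bears a trifluoromethyl group.

The step as drawn is `O=[C:8]=[C:7](F)F.CC[C:5]#[C:1]C(=O)C(F)(F)F>>CC[C:5]1=[C:1](C(=O)C(F)(F)F)[C:8](=O)[C:7]1(F)F`. The step drawn here, read from left to right, is a [2+2] cycloaddition of a ketene with an alkyne to a cyclobutenone. Two bonds form, C7-C5 and C8-C1, and a ring of four atoms closes in the product: C5, C1, C8 and C7. C7-C8 drops to a single bond. C1-C5, a triple bond on the left, stands as a double bond on the right. The oxygen stays on C8, and the ethyl group stays on C5.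

The saddle point and the minima on both sides were optimised at B3LYP-D3(BJ)/def2-SVP in the gas phase; every other level is a single point on those structures. How high is the barrier at the level of the optimisation? What does each other level give for that same saddle point? And by how much does each differ from the first value?

Unless the sentence names something else, read every energy as electronic energy at B3LYP-D3(BJ)/def2-SVP in the gas phase and every barrier as measured from the separated molecules. From the optimisation itself comes a barrier that comes to 3.3 kcal/mol in electronic energy above the separated molecules at B3LYP-D3(BJ)/def2-SVP in the gas phase.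

Which barrier does the first single point give? The calculation reaches a barrier that comes to 1.6 kcal/mol in electronic energy above the separated molecules at B3LYP-D3(BJ)/6-31G(d)//B3LYP-D3(BJ)/def2-SVP in the gas phase. The same saddle point also stands at a barrier that comes to 9.3 kcal/mol in electronic energy above the complex of the two partners at B3LYP-D3(BJ)/6-31G(d)//B3LYP-D3(BJ)/def2-SVP in the gas phase. Keep basis-set superposition in mind: with a double-zeta basis, partners that sit close use each other's basis functions, so the complex and the saddle point both come out a few kcal/mol too low relative to the separated molecules.

What do the remaining three levels give? The next single point yields a barrier that comes to 6.0 kcal/mol in electronic energy above the separated molecules at B3LYP-D3(BJ)/def2-TZVP//B3LYP-D3(BJ)/def2-SVP in the gas phase. A second functional, with a basis set of its own, brings a barrier that comes to 7.0 kcal/mol in electronic energy above the separated molecules at M06-2X/6-311+G(d,p)//B3LYP-D3(BJ)/def2-SVP in the gas phase. A third functional brings a barrier that comes to 9.8 kcal/mol in electronic energy above the separated molecules at ωB97X-D/def2-TZVP//B3LYP-D3(BJ)/def2-SVP in the gas phase.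

What energy separates the two sides of the drawn reaction? The optimised minima give a reaction energy that comes to -72.8 kcal/mol in electronic energy between the separate, relaxed molecules of the two sides at B3LYP-D3(BJ)/def2-SVP in the gas phase. The first single point has a reaction energy that comes to -74.7 kcal/mol in electronic energy between the separate, relaxed molecules of the two sides at B3LYP-D3(BJ)/6-31G(d)//B3LYP-D3(BJ)/def2-SVP in the gas phase. Next stands a reaction energy that comes to -65.1 kcal/mol in electronic energy between the separate, relaxed molecules of the two sides at B3LYP-D3(BJ)/def2-TZVP//B3LYP-D3(BJ)/def2-SVP in the gas phase. The second functional brings a reaction energy that comes to -70.0 kcal/mol in electronic energy between the separate, relaxed molecules of the two sides at M06-2X/6-311+G(d,p)//B3LYP-D3(BJ)/def2-SVP in the gas phase. The third brings a reaction energy that comes to -71.3 kcal/mol in electronic energy between the separate, relaxed molecules of the two sides at ωB97X-D/def2-TZVP//B3LYP-D3(BJ)/def2-SVP in the gas phase.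

How far does each barrier stand from the value of the optimisation? For the first single point, set against B3LYP-D3(BJ)/def2-SVP, B3LYP-D3(BJ)/6-31G(d)//B3LYP-D3(BJ)/def2-SVP lowers the barrier, counted from the separated molecules, by 1.7 kcal/mol; both barriers are in electronic energy in the gas phase. For the next one, set against B3LYP-D3(BJ)/def2-SVP, B3LYP-D3(BJ)/def2-TZVP//B3LYP-D3(BJ)/def2-SVP raises the barrier, counted from the separated molecules, by 2.7 kcal/mol; both barriers are in electronic energy in the gas phase. With the second functional, set against B3LYP-D3(BJ)/def2-SVP, M06-2X/6-311+G(d,p)//B3LYP-D3(BJ)/def2-SVP raises the barrier, counted from the separated molecules, by 3.7 kcal/mol; both barriers are in electronic energy in the gas phase. With the third, set against B3LYP-D3(BJ)/def2-SVP, ωB97X-D/def2-TZVP//B3LYP-D3(BJ)/def2-SVP raises the barrier, counted from the separated molecules, by 6.5 kcal/mol; both barriers are in electronic energy in the gas phase.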